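Consider the rearrangement `CC[CH2:3][C:4]#[N:7]>>CC[CH2:3][N+:7]#[C-:4]`, treated at B3LYP-D3(BJ)/def2-SVP in the gas phase. What is the barrier, as electronic energy counted from the minimum at the reactant end of the path? What is the length of each forming or breaking bond at the transition state?

The reactant `CC[CH2:3][C:4]#[N:7]` is a propyl chain whose methylene carbon C3 is attached to the carbon end, C4, of a cyano group. In the product `[C-:4]#[N+:7][CH2:3]CC` the same methylene carbon is attached to the nitrogen end, N7, and the drawn formal charges are positive on N7 and negative on C4. Two bonds therefore change: C3-C4 breaks and C3-N7 forms. C4 and N7 stay joined throughout, so the reacting atoms C3, C4 and N7 close a ring of three atoms at the saddle point.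

Does the shift of C3 pass through an intermediate? At this level, the path runs in one stage. Where on the path does the saddle point lie? The calculation gives a mean progress of 47% over the two forming and breaking bonds (by Wiberg bond order) at the transition state, and the transition state is central. How is C3 held between its two partners there? The bond orders give C3-C4 with a Wiberg bond order (IAO basis) of 0.54 at the transition state and C3-N7 with a Wiberg bond order (IAO basis) of 0.45. What does the product end cost? This level of theory gives a reaction energy of 20.1 kcal/mol in electronic energy between the minima at the two ends of the path.

To sum up, the barrier is 63.6 kcal/mol in electronic energy, counted from the reactant, at B3LYP-D3(BJ)/def2-SVP in the gas phase. At the saddle point C3-N7 is 1.86 Å and C3-C4 is 1.81 Å.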